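Which bonds have to be made and broken in `[CH:7]#[N+:3][NH-:5].C[C:9]([N+](=O)[O-])=[CH2:6]>>C[C@@:9]1([N+](=O)[O-])[NH:5][N:3]=[CH:7][CH2:6]1`?

As drawn, from left to right, this step is a 1,3-dipolar cycloaddition of a nitrile imine to an alkene.

Two bonds form. C7-C6 joins the terminal carbon of the chain to the methylene end of the alkene, and N5-C9 joins the negatively charged nitrogen to the substituted alkene carbon. No bond is drawn as broken outright: C7-N3 drops to a double bond, and C6-C9 drops to a single bond.

What stands on each side? On the left are two molecules. One is a chain of three atoms, C7, N3 and N5, with a formal positive charge on N3 and a formal negative charge on N5. The other is an alkene bearing a nitro group. On the right is one molecule, with a five-membered ring of three carbons and the two nitrogens N3 and N5.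

What sits at the reacting atoms? C9 bears the methyl and nitro groups, and the product is drawn with a defined stereocentre there. C6 carries two hydrogens, while C7 and N5 carry one each. The product shows no formal charge on N3 or N5.

The class is one in which two molecules become one; everything here is at B3LYP-D3(BJ)/def2-SVP in the gas phase, the geometries and harmonic frequencies too; both reaction energies are taken between the separate, relaxed molecules of the two sides, the reactant side's energy being taken off the product side's.

The electronic reaction energy of this step, -68.1 kcal/mol, becomes -62.4 kcal/mol with zero-point energy: the correction amounts to +5.7 kcal/mol.

The correction is a change in zero-point energy, the energy that every vibration keeps even at absolute zero: one molecule made from two has more vibrations than the two had together.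

Taking every class together, over 22,029 computed steps in which two molecules become one, none larger than 28 non-hydrogen atoms, the median correction is +4.5 kcal/mol, four in five from +3.4 kcal/mol to +5.6 kcal/mol; for a similar step of a class not counted here: add 4.5 kcal/mol to its electronic reaction energy; margin 1.1 kcal/mol. That margin comes from the classes counted, most of them cycloadditions, and holds less often outside them.

Within the class, over 324 counted steps, the correction has its median at +5.7 kcal/mol; +4.5 kcal/mol to +6.3 kcal/mol holds four of five; the step told here stands inside that range.

The reaction energy with zero-point energy of a further step of this class is estimated by its electronic reaction energy plus 5.7 kcal/mol, the margin being 1.2 kcal/mol, that range's farthest reach from its median; it is the correction's spread that the margin measures: how accurate the reaction energy is at this level is another matter.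

For this step the count of molecules alone leads to -63.6 kcal/mol, the calculation to -62.4 kcal/mol: a gap of 1.2 kcal/mol, outside the count's margin of 1.1 kcal/mol.

With the class's median, -68.1 kcal/mol plus 5.7 kcal/mol, the estimate for this step, -62.4 kcal/mol, meets the computed value to the tenth; on this step the class's rule is the closer of the two.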